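`C/[CH:4]=[C:6](\O)[N:8]=[CH2:5]`

As drawn, C4 carries a methyl group and one hydrogen, C6 carries a hydroxyl group, C5 is a methylene end, and N8, bearing no hydrogen, stands between C6 and C5, in the reaction `C/[CH:4]=[C:6](\O)[N:8]=[CH2:5]>>C[CH:4]1[CH2:5][N:8]=[C:6]1O`. A class here gathers steps in which the same bonds change; in this step a carbon-carbon bond forms, a carbon-nitrogen single bond becomes a double bond, a carbon-carbon double bond becomes a single bond and a carbon-nitrogen double bond becomes a single bond; its fellow members are steps that start from one molecule, from a public data set, recomputed here. For the class it counts which bonds change and which of them share an atom, nothing else in the molecule; no member has more than 10 non-hydrogen atoms. The reactant is a single open chain whose reacting atoms run C4, C6, N8, C5, with the double bonds C4-C6 and N8-C5 joined through the single bond C6-N8. The drawing places the methyl group and the hydroxyl group on the same side of the C4-C6 double bond. The two chain ends are C4 and C5, and C4-C5 forms between them. C4-C6 drops to a single bond, C6-N8 rises to a double bond and C5-N8 drops to a single bond. At the saddle point the reacting atoms form a ring of four atoms. The product's new ring holds C4, C5, N8 and C6: C4 now bears the methyl group, one hydrogen and two ring bonds, C5 is a ring methylene, and C6 bears the hydroxyl group. The two barriers are taken from the minimum at the reactant end of the path; one level serves throughout, B3LYP-D3(BJ)/def2-SVP in the gas phase, for geometries and harmonic frequencies too; in this class one molecule passes through the saddle point. At absolute zero the vibrations still hold energy, the zero-point energy; its change up to the saddle point corrects the electronic barrier. In electronic energy the barrier is 33.3 kcal/mol, with zero-point energy 32.8 kcal/mol: this step's correction comes to -0.5 kcal/mol. 190 steps counted for the class: a median correction of -0.9 kcal/mol, four in five between -1.7 kcal/mol and -0.4 kcal/mol; this step's correction lies inside that range. With 0.9 kcal/mol taken off, the electronic barrier met the barrier with zero-point energy within 0.8 kcal/mol in at least four of five counted steps; the same serves for a further step of the class. For this step the median correction gives 32.4 kcal/mol, the computed barrier 32.8 kcal/mol: a gap of 0.4 kcal/mol, inside the margin.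

How often such an estimate holds was counted on some computed cases of the class; for further cases it may hold less often.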